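Look with me at what the forecaster had in front of it: the structures, the bonds that change, the level, the medium and the question asked. What was hidden from it? Every number of the calculation. Here is the step as drawn: `c1(C2C[C@@H](c3ccccc3OC)NN=2)ccc2c(cccc2)[c:6]1[O-:8].[CH3:7][Br:5]>>c1c2[c:6](c(C3C[C@H](NN=3)c3ccccc3OC)ccc2ccc1)[O:8][CH3:7].[Br-:5]`. As drawn, the step is a displacement of halide from an alkyl halide by an aryloxide.

Now read the labels with me. O8 carries the formal negative charge and is bonded to C6 of the naphthalene ring system. The five-membered ring with its two adjacent nitrogens bears a methoxyphenyl group and is joined to the naphthalene carbon next to C6. C7 is the methyl carbon of the bromomethane, bonded to Br5. The bond O8-C7 forms, the bond C7-Br5 breaks, and Br5 leaves as bromide.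

What would you reason from this alone? The forecaster reasoned that C7 carried only hydrogens and that the approach to it should be open. It reasoned that the charge of the oxygen spread into the naphthalene system. That oxygen should be less reactive than a localized alkoxide. The forecaster inferred its value for the barrier from these points. The forecaster reasoned that the step should release energy, since bromide would be a far weaker base than this aryloxide. That should give a transition state slightly on the early side. The carbon-bromine bond would be moderately stretched, and the forming carbon-oxygen bond would be long.

So what comes out? The origin of both geometries and energies is OrbMol v2, a neural network potential. Barriers count from the complex of the two partners, in gas-phase free energy (low modes after Grimme, 298 K, 1 atm), where nothing else is named.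

How high is the step? In the calculation this step carries a barrier of 14.7 kcal/mol. The blind guess of 16.0 kcal/mol for the barrier proved 1.3 kcal/mol too high. The path started from a single starting conformer.

What does the centre of the transition state look like? The computed structure has an angle O8-C7-Br5 of 177° in the transition structure.

Turn now to the bonds themselves. The charges and the Wiberg bond orders stem from GFN2-xTB. The saddle point shows a bond order of 0.32 for O8-C7 in the transition structure, a bond order of 0.56 for C7-Br5 and a bond order of 1.32 for C6-O8.

And the distances? Begin with the bond that breaks, C7-Br5. The reactant has C7-Br5 measuring 1.96 Å at the start of the path, and the saddle point has a C7-Br5 distance of 2.37 Å at the saddle point. The guess of 2.32 Å for C7-Br5 lay 0.05 Å too short.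

Now take O8-C7, the bond that forms. The product has an O8-C7 length of 1.44 Å at the path's end, and the saddle point has O8-C7 of length 2.02 Å at the transition state. The guess of 1.98 Å for O8-C7 ended up 0.04 Å too short. The potential approximates ωB97M-V in def2-TZVPD.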